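The chloro member is drawn as `C[C:7](Cl)=[C:2]=O.[CH2:5]=[O:1]>>C[C@@:7]1(Cl)[C:2](=O)[O:1][CH2:5]1`, and the ethyl member as `CC[C:7](C)=[C:2]=O.[CH2:5]=[O:1]>>CC[C@:7]1(C)[C:2](=O)[O:1][CH2:5]1`. Taken from left to right as drawn, each of the two reactions is a [2+2] cycloaddition of a ketene with a carbonyl compound to a beta-lactone.

In both reactions the left-hand side holds formaldehyde beside a ketene, and the right-hand side holds one molecule, a beta-lactone with a four-membered ring. The bond changes are common to the two members. C7-C5 forms and C2-O1 forms, and these two new bonds close the ring through C7, C2, O1 and C5. C7-C2 drops to a single bond, and C5-O1 drops to a single bond. The chloro member and the ethyl member differ in one group on C7: a chlorine atom in the chloro member, an ethyl group in the ethyl member. C7 is an atom whose bonds change, and the group stands directly on it on each side: on the ketene carbon C7 at the left, and on the ring carbon C7, joined to C2 and C5, at the right.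

The reaction energies compared are electronic ones, for the gas phase; reaction energies are ranked with their signs, the more negative being the lower, and not ranked at 1.0 kcal/mol or less apart; the same structures, those optimised at B3LYP-D3(BJ)/def2-SVP, are used at both levels; for both members the reaction energy is taken between the separate, relaxed molecules of the two sides, right-hand side less left-hand side. The chloro member has a reaction energy of -38.1 kcal/mol at B3LYP/def2-SVP, the ethyl member one of -34.8 kcal/mol: the chloro member is lower in reaction energy by 3.3 kcal/mol. Taken at B3LYP-D3(BJ)/def2-SVP, the reaction energy is -42.1 kcal/mol in the chloro member's case and -39.3 kcal/mol in the ethyl member's; the difference comes to 2.8 kcal/mol, and the lower value belongs to the chloro member. Run the ethyl member's reaction forwards and the chloro member's backwards, on paper: the energy of that exchange is the ethyl member's reaction energy less the chloro member's. As the level changes, the chloro member's reaction energy shifts by -4.0 kcal/mol, the ethyl member's by -4.5 kcal/mol; the difference reads +3.3 kcal/mol at B3LYP/def2-SVP and +2.8 kcal/mol at B3LYP-D3(BJ)/def2-SVP and so changes by 0.5 kcal/mol. In this class, where 461 pairs of 357 reactions are counted, a pair's difference changes by a median of 0.9 kcal/mol, against 5.4 kcal/mol for a reaction energy alone, both as sizes; in eight pairs out of ten the change is 1.5 kcal/mol or less; 396 pairs can be ranked at B3LYP/def2-SVP, and at B3LYP-D3(BJ)/def2-SVP the ranking is unchanged in 379, reversed in none and lost, as too close, in 17; this pair was itself counted for the class. If a further pair from the class is to be judged, take the difference as it stands at B3LYP/def2-SVP and use that value at B3LYP-D3(BJ)/def2-SVP: eight pairs out of ten stay within 1.5 kcal/mol; in 379 of the 396 ranked pairs the lower member stays the same; a difference changes by 0.9 kcal/mol in the median, a reaction energy on its own shifts by 5.4 kcal/mol: at least twice as much; the counts compare one setting with the other and give no verdict on either level. Held against that rule, this pair's difference changes by 0.5 kcal/mol, within the rule's 1.5 kcal/mol; the ranking is the same both times: the chloro member lies lower at B3LYP/def2-SVP and at B3LYP-D3(BJ)/def2-SVP.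

How often such an estimate holds was counted on some computed cases of the class; for further cases it may hold less often.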